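`C/[C:1](N)=[C:2](/N)[C:8](=O)[CH3:5]`

Take `C[C:8](=[O:3])/[C:2](N)=[C:1](\C)N`, the reactant of both channels, and read it with me. What sits around the double bond C2-C1? C1 carries a methyl group and an amino group. C2 carries a second amino group and the acyl carbon C8. C8 is double-bonded to O3 and carries the other methyl group, whose carbon is C5.

Where can this molecule go? You have two channels to look at, and here is the first: `C[C:8](=[O:3])/[C:2](N)=[C:1](\C)N>>C[C@@:8]12[O:3][C@:2]1(N)[C@@:1]2(C)N`. C8-C1 forms and C2-O3 forms. C2-C1 drops to a single bond, and C8-O3 drops to a single bond. The product has two three-membered rings sharing one edge.

Here is the second: `C/[C:1](N)=[C:2](/N)[C:8](=O)[CH3:5]>>C[C:1](N)([C:2](N)=[C:8]=O)[CH3:5]`. The methyl carbon C5 changes partners: C5-C1 forms and C5-C8 breaks. C2-C8 rises to a double bond, and C2-C1 drops to a single bond. In the product C1 carries two methyl groups and an amino group, and C8 is double-bonded to both C2 and oxygen. That product has no ring at all. So what do the two channels share? In each of them C1 gains a new carbon partner.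

What might you guess from the drawings alone? The forecaster reasoned that the amino groups in channel 1 would push electron density toward the carbonyl under attack. It expected them to soften a high barrier there. The forecaster argued that a methyl group would offer no lone pair or pi system to bridge with. The forecaster pictured one carbon shared between two others at the saddle point of channel 2. It judged that such alkyl shifts would cost far more than ring closures. The forecaster expected that channel 1 would have the lower barrier, and it guessed a figure for the gap as well.

Before any energy, a word on convention: energies are given in electronic energy at B3LYP-D3/TZVP in the gas phase, unless something else is named, and a barrier is counted from the reactant as the data set optimised it on its own. The energies are the RGD1 data set's own, at B3LYP-D3/TZVP; the set assigned each saddle point to its reaction with a trained classifier and reports no path followed from any of them at a DFT level; bond orders and charges are ours, at B3LYP-D3(BJ)/def2-SVP on the data set's geometries. The blind forecast that channel 1 would have the lower barrier does not hold: the barrier in electronic energy at B3LYP-D3/TZVP in the gas phase (above the reactant as the data set optimised it on its own) on channel 1, 80.4 kcal/mol, is higher than that on channel 2, 71.4 kcal/mol. The blind forecast of 20.0 kcal/mol for the gap by which channel 1 would lie below the other, both barriers taken in electronic energy at B3LYP-D3/TZVP in the gas phase (above the reactant as the data set optimised it on its own), came out 29.0 kcal/mol too large.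

Now to the saddle points themselves. In each channel the reacting atoms form a ring of four atoms there. The charges are IAO charges and the bond orders are of Wiberg's kind, in the IAO basis, at B3LYP-D3(BJ)/def2-SVP on the data set's geometries. How far have the two new bonds of channel 1 come? C8-C1 has made 76% of its change in bond order at the transition state of channel 1, and C2-O3 has made 32% of its change in bond order. Turn to channel 2 and the two bonds at C5: C5-C1 has made 36% of its change in bond order at the transition state of channel 2, and C5-C8 has made 59% of its change in bond order.

What can you say of the outcome? Put the two barriers beside each other: the barrier in electronic energy at B3LYP-D3/TZVP in the gas phase (above the reactant as the data set optimised it on its own) of channel 2 lies 9.0 kcal/mol below that of channel 1. No winner is named among these channels: the data set holds further channels from this reactant that are not told here.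

Then what sets the two saddle points apart? Take their position: the transition state is central in both channels. Within channel 1, compare the two new bonds: at the transition state of channel 1, C2-O3 is less advanced than C8-C1. Next, set the charge on the acyl carbon in one channel beside the other: the calculation has 0.25 e on C8 at the transition state of channel 1, beside 0.34 e on C8 at the transition state of channel 2. For the methyl-bearing alkene carbon, the computed charges are 0.04 e on C1 at the transition state of channel 1, beside 0.25 e on C1 at the transition state of channel 2. And the product sides? The reaction energy in electronic energy at B3LYP-D3/TZVP in the gas phase (between the molecules of the two sides, each as the data set optimised it on its own) on channel 2, 23.1 kcal/mol, is lower than that on channel 1, 66.5 kcal/mol.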